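Two partners, each with a halogen on a reacting atom: `Br[C:9]#[N+:5][O-:1].O=C1CCC[CH:8]=[C:6]1Cl>>O=C1CCC[C@H:8]2[C:9](Br)=[N:5][O:1][C@@:6]12Cl`. The nitrile oxide `[O-:1][N+:5]#[C:9]Br` has bromine on C9. C9 is triple-bonded to N5, which carries the formal plus charge, and N5 is bonded to O1, which carries the formal minus charge. So the chain C9, N5, O1 offers two ends, carbon and oxygen. The enone `O=C1CCC[CH:8]=[C:6]1Cl` is a six-membered ring with a ketone and one carbon-carbon double bond, C8-C6. C6 bears chlorine and is bonded to the ketone carbon. C8 bears a hydrogen and is bonded to a ring methylene. So the alkene offers two ends as well, and they carry different groups.

Which end of one partner meets which end of the other? The product `O=C1CCC[C@H:8]2[C:9](Br)=[N:5][O:1][C@@:6]12Cl` answers that as drawn. C9-C8 forms, so the carbon with the bromine lands on the ring carbon with the hydrogen. O1-C6 forms, so the oxygen lands on the ring carbon with the chlorine, with the ketone next door. C6 now has four bonds to atoms other than hydrogen: chlorine, O1, C8 and the ketone carbon. C8-C6 drops to a single bond. The triple bond C9-N5 is a double bond in the product, with bromine on C9, and neither N5 nor O1 carries a formal charge there. The new ring shares C8-C6 with the six-membered ring, and the ketone is untouched. Both new bonds, C9-C8 and O1-C6, form in the same step, and at the transition state the reacting atoms form a ring of five atoms: C9, N5, O1, C6 and C8.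

No structure was relaxed in a solvent: each number there rests on single points at the gas-phase geometries and is set against the gas phase; energies are electronic, at B3LYP-D3(BJ)/def2-SVP, the barrier counted from the complex of the two partners; 0.5 kcal/mol or less counts as about the same. For this cycloaddition the calculation finds a barrier of 15.8 kcal/mol in the gas phase. In the conductor-like model acetonitrile lowers the barrier by 1.5 kcal/mol and toluene lowers it by 0.6 kcal/mol. In SMD acetonitrile lowers the barrier by 2.1 kcal/mol and toluene lowers it by 0.8 kcal/mol. For acetonitrile SMD leaves the barrier 0.6 kcal/mol below the conductor-like model's, the larger of the two gaps between the models. By charge is meant the IAO charge. The labelled atoms are C9, N5 and O1 of the nitrile oxide and C8 and C6 of the ring alkene: C9-C8 and O1-C6 are the new bonds, C8-C6 drops to a single bond, and C9-N5 goes from triple to double. Signs aside, the labelled atoms bear 0.21 e less charge at the transition state than at the reactant end of the path. Of every 100 steps computed alike whose labelled atoms bear over 0.10 e less charge, signs aside, at the transition state, acetonitrile in the conductor-like model lowers the barrier in 31, leaves it about the same in 36 and raises it in 33: this step is one of the 31 with the lower barrier; in SMD acetonitrile lowers this step's barrier.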